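The bonds to be made and broken are named by the labels in this reaction: `CC(=O)[C@@:8](C)([CH3:4])[S@@:6](C)=[O:9]>>CC(=O)[C:8](C)=[CH2:4].C[S:6][OH:9]`. The step drawn here, read from left to right, is a sulfoxide syn elimination. The reactant `CC(=O)C(C)(C)[S@@](C)=O` is a ketone whose acetyl group sits on C8. C8 also carries a methyl group, the methyl carbon C4 and the sulfur S6. S6 bears a methyl group of its own and the oxygen O9, drawn double-bonded to it. H4 is one of the three hydrogens on C4. H4 passes from C4 to O9: H4-C4 breaks and H4-O9 forms. C8-S6 breaks in the same step, and the drawing splits into two molecules. S6-O9 drops to a single bond, C4-C8 rises to a double bond, and `[CH2:4]=[C:8](C)C(C)=O` is a ketone with a methylene end on C8. In `C[S:6][OH:9]`, S6 carries a methyl group and O9, and O9 carries the former H4. Every structure stays as optimised in the gas phase; a solvent model changes the energy alone; the zero of every barrier is the reactant at its lowest located minimum; all barriers rest on electronic energies from B3LYP-D3(BJ)/def2-SVP. This step's barrier is 20.3 kcal/mol in the gas phase and 20.7 kcal/mol in a conductor-like polarizable continuum model of toluene: the change of medium shifts the barrier by +0.4 kcal/mol. Taking the 106 counted steps of the class together, the shifts centre on a median of +1.1 kcal/mol, with eight of ten inside +0.4 kcal/mol to +1.6 kcal/mol; this step belongs to those counted and lies at the lower edge of that span. With a further step of the class in view, its barrier in the gas phase plus 1.1 kcal/mol stands for the one in the conductor-like model of toluene, plus or minus 0.7 kcal/mol (so far does the span reach from its median); no error of a continuum model is in that margin, only the spread of the shift; with 0.7 kcal/mol of margin on 1.1 kcal/mol, eight cases of ten share the sign of the shift, while its size runs from +0.4 kcal/mol to +1.6 kcal/mol. With this step's own numbers the rule reads 20.3 kcal/mol plus 1.1 kcal/mol, or 21.4 kcal/mol; the calculation in the conductor-like model of toluene gives 20.7 kcal/mol, and that leaves 0.7 kcal/mol, inside the margin; with nothing added the gap would be 0.4 kcal/mol: on this step the rule does worse than leaving the barrier as it is. On the same geometries the more reliable ωB97M-V/def2-TZVP gives this step a gas-phase barrier of 33.3 kcal/mol.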